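Let us put the step on the board and read it slowly: `Clc1cccc([N:8]=[N+:7]=[N-:5])c1.FC(F)C[C:2]#[CH:3]>>FC(F)C[c:2]1[n:5][n:7][n:8](-c2cccc(Cl)c2)[cH:3]1`. On the left stands the azide, with its three nitrogens in a row. N8 is the one bonded to the benzene ring, N7 is the central nitrogen and carries the formal positive charge, and N5 is the terminal nitrogen and carries the formal negative charge. The ring also has a chlorine, meta to the azide. Beside it stands the alkyne, with C3 and C2 joined by the triple bond. C3 is the terminal carbon and bears a hydrogen. C2 bears a methylene group, and that methylene carries the difluoromethyl end.

Now the right-hand side. Two bonds form, N8-C3 and N5-C2, so the azide and the alkyne close up into one ring. The product has a five-membered ring, with the chlorophenyl group on one of its nitrogens and the difluoroethyl chain on one of its carbons.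

As drawn, from left to right, this step is a 1,3-dipolar cycloaddition of an azide to an alkyne.

What do we want to know? How high is the saddle point on the way there? When someone quotes "the barrier" of this step, which number do they mean? How far does that number move if we keep the structures and change the method that evaluates their energy?

Before any height goes on the board, we fix the convention: unless something else is named, barriers are counted from the separated molecules and given in electronic energy, in the gas phase, at ωB97M-V/def2-TZVP//B3LYP-D3(BJ)/def2-SVP. For our step the calculation arrives at a barrier that comes to 19.9 kcal/mol above the separated molecules, in electronic energy at ωB97M-V/def2-TZVP//B3LYP-D3(BJ)/def2-SVP in the gas phase.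

Now we hold the geometries still and swap the energy evaluation. Side by side, on the geometries optimised at B3LYP-D3(BJ)/def2-SVP, the saddle point's and those of the minima on both sides, the barrier in electronic energy above the separated molecules in the gas phase comes to 13.7 kcal/mol at B3LYP-D3(BJ)/def2-SVP, 19.8 kcal/mol at M06-2X/6-311+G(d,p), 18.1 kcal/mol at M06-2X/6-31G(d), 16.8 kcal/mol at PBE0-D3(BJ)/def2-TZVP and 19.9 kcal/mol at ωB97M-V/def2-TZVP.

Each entry can be read against the geometry's own level. Taking the entries one at a time, from B3LYP-D3(BJ)/def2-SVP to M06-2X/6-311+G(d,p)//B3LYP-D3(BJ)/def2-SVP the barrier, counted from the separated molecules, rises by 6.1 kcal/mol; both barriers are in electronic energy in the gas phase. On the next line, from B3LYP-D3(BJ)/def2-SVP to M06-2X/6-31G(d)//B3LYP-D3(BJ)/def2-SVP the barrier, counted from the separated molecules, rises by 4.4 kcal/mol; both barriers are in electronic energy in the gas phase. And for the remaining comparison, from B3LYP-D3(BJ)/def2-SVP to PBE0-D3(BJ)/def2-TZVP//B3LYP-D3(BJ)/def2-SVP the barrier, counted from the separated molecules, rises by 3.1 kcal/mol; both barriers are in electronic energy in the gas phase.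

That leaves the far end of the path, where the ring stands closed. We note a reaction energy that comes to -69.0 kcal/mol between the minima at the two ends of the path, in electronic energy at ωB97M-V/def2-TZVP//B3LYP-D3(BJ)/def2-SVP in the gas phase. We also note a reaction energy that comes to -67.2 kcal/mol between the minima at the two ends of the path, in electronic energy at B3LYP-D3(BJ)/def2-SVP in the gas phase.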